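Question: for the step `CC[CH:2]([C-:5]=[NH2+:3])[O:6]C>>CC/[CH:2]=[C:5](/[O:6]C)[NH2:3]`, how far does the barrier differ from one level of theory to another when the structures are kept?

Answer. The bonds come first. C5-O6 forms and C2-O6 breaks: the methoxy oxygen O6 leaves the carbon C2, which also carries the ethyl group and one hydrogen, and ends up on the neighbouring carbon C5. In the reactant `CC[CH:2]([C-:5]=[NH2+:3])[O:6]C`, C5 is drawn with a negative formal charge and a double bond to N3, which is drawn with a positive one. As O6 arrives, C5-N3 drops to a single bond and N3 becomes a neutral amino group. C5-C2 rises to a double bond. The product `CC/[CH:2]=[C:5](\[NH2:3])[O:6]C` thus has an alkene between C2 and C5, with the amino group and the methoxy group both on C5, and no formal charges remain.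

At the saddle point the atoms C2, C5 and O6 form a three-membered ring. The changing bond C5-N3 lies outside that ring.

The saddle point and the minima on both sides of it were optimised at B3LYP-D3(BJ)/def2-SVP in the gas phase; every other level is a single point on those structures. On conventions, what follows is electronic energy at B3LYP-D3(BJ)/def2-SVP in the gas phase wherever nothing else is named, with each barrier counted from the minimum at the reactant end of the path.

Three things are open. What does the dispersion term do to the barrier? What does going to each of the two triple-zeta levels do to it? How high is the barrier at each level, and what is the reaction energy?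

The shifts are taken one level after another. For the dispersion term, at B3LYP-D3(BJ)/def2-SVP, in electronic energy, the D3(BJ) dispersion term moves the barrier, counted from the minimum at the reactant end of the path, by 0.4 kcal/mol, which counts as about the same. For the next level in line, going from B3LYP-D3(BJ)/def2-SVP to M06-2X/def2-TZVP//B3LYP-D3(BJ)/def2-SVP, in electronic energy in the gas phase, raises the barrier, counted from the minimum at the reactant end of the path, by 5.5 kcal/mol. For the remaining one, going from B3LYP-D3(BJ)/def2-SVP to ωB97M-V/def2-TZVP//B3LYP-D3(BJ)/def2-SVP, in electronic energy in the gas phase, raises the barrier, counted from the minimum at the reactant end of the path, by 3.1 kcal/mol.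

Now the barriers themselves, in the same order of levels: keeping the structures of the saddle point and of the minima on both sides as B3LYP-D3(BJ)/def2-SVP gave them, the barrier in electronic energy above the minimum at the reactant end of the path in the gas phase is 49.5 kcal/mol at B3LYP-D3(BJ)/def2-SVP, 49.1 kcal/mol at B3LYP/def2-SVP, 55.0 kcal/mol at M06-2X/def2-TZVP and 52.6 kcal/mol at ωB97M-V/def2-TZVP.

The reaction energies form a separate matter, counted between the two minima. At the level of the geometry the calculation finds a -35.5 kcal/mol reaction energy in electronic energy between the minima at the two ends of the path at B3LYP-D3(BJ)/def2-SVP in the gas phase. Leaving the dispersion term out yields a -36.0 kcal/mol reaction energy in electronic energy between the minima at the two ends of the path at B3LYP/def2-SVP//B3LYP-D3(BJ)/def2-SVP in the gas phase. The third level in the series has a -35.6 kcal/mol reaction energy in electronic energy between the minima at the two ends of the path at M06-2X/def2-TZVP//B3LYP-D3(BJ)/def2-SVP in the gas phase. The fourth completes the answer with a -33.4 kcal/mol reaction energy in electronic energy between the minima at the two ends of the path at ωB97M-V/def2-TZVP//B3LYP-D3(BJ)/def2-SVP in the gas phase.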